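`O=[C:4]([CH:6]=[N+:7]=[N-:9])[CH2:5]C(F)(F)F`

The carbonyl carbon C4 of the reactant has a diazo-bearing carbon on one side and a methylene carbon on the other, as the reaction shows: `O=[C:4]([CH:6]=[N+:7]=[N-:9])[CH2:5]C(F)(F)F>>[N:9]#[N:7].O=[C:4]=[CH:6][CH2:5]C(F)(F)F`. The step drawn here, read from left to right, is a Wolff rearrangement. C6 bears one hydrogen and the diazo group, in which N7 carries a positive formal charge and N9 a negative one. C5 bears two hydrogens and the trifluoromethyl group. The left side is one molecule, the diazo ketone `[N-:9]=[N+:7]=[CH:6][C:4](=O)[CH2:5]C(F)(F)F`. The right side is two molecules: dinitrogen `[N:9]#[N:7]`, built from N7 and N9, and the ketene `O=[C:4]=[CH:6][CH2:5]C(F)(F)F`, which holds all the remaining atoms. Two drawn bonds are gone on the product side, C6-N7 and C5-C4, and one is new, C5-C6. In the reactant the three carbons of the reacting unit are linked in the sequence C6, C4, C5; in the ketene the sequence is C4, C6, C5, with C6 as the atom in the middle. C4-C6, a single bond in the reactant, rises to a double bond, and C4 then stands between the oxygen and C6 with a double bond to each. The two formal charges of the diazo group are absent from the product side. N7-N9, drawn as a double bond in the reactant, is a triple bond in dinitrogen. Each reaction energy is the difference between the separate, relaxed molecules of the two sides: what the product side has, less what the reactant side has; throughout this class one molecule becomes two; everything here is at B3LYP-D3(BJ)/def2-SVP in the gas phase, the geometries and harmonic frequencies too. For this step the calculation gives a reaction energy of -23.4 kcal/mol in electronic energy and of -26.2 kcal/mol with zero-point energy: its correction is -2.8 kcal/mol. Splitting one molecule into two turns some vibrations into free motion; each vibration holds zero-point energy even at absolute zero, and the product side carries less of that energy. Over 8,144 computed steps of every class in which one molecule becomes two (up to 24 non-hydrogen atoms), the median of the corrections is -3.8 kcal/mol and four in five fall between -5.0 kcal/mol and -2.4 kcal/mol; where no class is known, take 3.8 kcal/mol off the electronic reaction energy and keep a margin of 1.4 kcal/mol. In this class by itself 110 steps are counted: a median correction of -2.9 kcal/mol, with four in five from -3.0 kcal/mol to -2.7 kcal/mol; this step lies inside that range. To estimate the reaction energy with zero-point energy of a further step of this class, take 2.9 kcal/mol off its electronic reaction energy and allow 0.2 kcal/mol, that range's farthest reach from its median; what the margin covers is the correction's spread, not the error of a reaction energy. This step by the coarser rule: -27.2 kcal/mol, against -26.2 kcal/mol from the calculation, a gap of 1.0 kcal/mol, inside that rule's margin of 1.4 kcal/mol. The class's rule, worked likewise: -23.4 kcal/mol less 2.9 kcal/mol gives -26.3 kcal/mol, 0.1 kcal/mol from the computed -26.2 kcal/mol, inside the class's margin of 0.2 kcal/mol; of the two the class's rule lands nearer. This step's electronic reaction energy is better taken from ωB97M-V/def2-TZVP, which on the same geometries gives -35.2 kcal/mol.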